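The bonds that have to be made and broken are named by the labels of the reaction as drawn: `[NH:8]=[CH2:4].CN(C)[NH:3][CH3:5]>>CN(C)[NH:3][CH2:4][NH:8][CH3:5]`. The class of this step gathers steps that start from two molecules, drawn from a public data set and recomputed at one level, in each of which, as here, two carbon-nitrogen bonds form, a carbon-nitrogen bond breaks and a carbon-nitrogen double bond becomes a single bond. For the class it counts which bonds change and which of them share an atom, nothing else in the molecules; no member has more than 10 non-hydrogen atoms. The imine `[NH:8]=[CH2:4]` is methanimine: C4 is a methylene carbon with two hydrogens, and N8 carries one hydrogen and is doubly bonded to C4. The hydrazine `CN(C)[NH:3][CH3:5]` is a trimethylhydrazine: N3 bears one hydrogen, the methyl carbon C5 and a dimethylamino group. C5 carries three hydrogens and one single bond, to N3. Both molecules are neutral and open-chain. C5-N3 breaks, and C5-N8 forms in the same step. C4-N3 forms, and C4-N8 drops to a single bond. At the saddle point the reacting atoms C4, N3, C5 and N8 form a ring of four atoms. The product `CN(C)[NH:3][CH2:4][NH:8][CH3:5]` is an open chain whose new bonds are C4-N3 and C5-N8: the methylene carbon C4 now bears both N3 and N8, N3 bears its hydrogen, C4 and the dimethylamino group, and N8 bears its hydrogen, C4 and the methyl carbon C5. In this class two molecules meet at the saddle point; its barriers here are measured from the separated molecules, at B3LYP-D3(BJ)/def2-SVP, on that level's own geometries and harmonic frequencies, each gas ideal at 1 atm, 298.15 K. A free energy of activation holds more than the electronic barrier: the changes in zero-point energy and thermal enthalpy, and the entropy change times minus the temperature. This step has an electronic barrier of 67.7 kcal/mol; in free energy it stands at 79.8 kcal/mol: a correction of +12.1 kcal/mol. The entropy term alone comes to +12.3 kcal/mol: at the saddle point two molecules move as one unit, and free motion has turned into vibration. Among 102 steps of this class the correction runs from +12.0 kcal/mol to +15.1 kcal/mol in four cases of five, with +13.9 kcal/mol as its median; the step told here lies inside that range. With 13.9 kcal/mol added, the electronic barrier met the barrier in free energy within 1.9 kcal/mol in at least four of five counted steps; the same serves for a further step of the class. 67.7 kcal/mol plus 13.9 kcal/mol makes 81.6 kcal/mol; computed: 79.8 kcal/mol; the gap, 1.8 kcal/mol, lies inside the margin.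

How often such an estimate holds was counted on some computed cases of the class; for further cases it may hold less often.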